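The bonds to be made and broken are read off `C[C:6](=[CH2:9])[CH2:1][S@@:5](C)=[N:8]C(=O)c1cccc(F)c1>>C[C:6]([CH2:9][N:8](C(=O)c1cccc(F)c1)[S:5]C)=[CH2:1]`: C9-N8 forms and C1-S5 breaks.

As drawn, from left to right, this step is a [2,3] rearrangement of an allyl sulfilimine to an N-allyl sulfenamide.

What is the molecule on the left? It is a neutral sulfilimine, `[CH2:9]=[C:6](C)[CH2:1][S@@:5](C)=[N:8]C(=O)c1cccc(F)c1`, with no formal charge drawn on any atom. Its sulfur, S5, is a drawn stereocentre. S5 bears a methyl group and the allyl chain, attached through C1, and it is drawn with a double bond to N8. N8 carries a benzoyl group with a fluorine at the meta position of the ring.

What does the allyl chain look like at its three carbons? C1 is a methylene group bonded to S5. C6 is the central carbon and bears a methyl group. C9 is the terminal methylene group, drawn with a double bond to C6.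

What is the molecule on the right? It is again one neutral molecule, the sulfenamide `[CH2:1]=[C:6](C)[CH2:9][N:8]([S:5]C)C(=O)c1cccc(F)c1`, built from the same atoms. N8 now has three bonds: to S5, to the carbonyl carbon of the benzoyl group, and to C9. S5 has two bonds, and the product drawing gives it no stereocentre.

What becomes of the bonds within the chain and at sulfur? C6-C1 rises to a double bond, which makes C1 the terminal methylene group of the product. C9-C6 drops to a single bond. The sulfur-nitrogen bond is drawn double on the left and single on the right.

The two reaction energies told here are taken between the reactant and the product, each at its lowest located minimum, as the product side's energy less the reactant side's; throughout this class one molecule becomes another; a single level serves throughout, B3LYP-D3(BJ)/def2-SVP in the gas phase, for geometries and harmonic frequencies too.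

This step's reaction energy: -23.4 kcal/mol in electronic energy, -22.5 kcal/mol with zero-point energy; the correction is +0.9 kcal/mol.

Every vibration keeps some energy even at absolute zero, its zero-point energy, and the correction is the change of that energy; no molecule is gained or lost here, so the correction reflects stiffer or softer vibrations, not more or fewer of them.

Over all 17,607 computed steps in which one molecule becomes another, whatever their class, none larger than 26 non-hydrogen atoms, the corrections centre on a median of 0.0 kcal/mol, with four in five between -0.9 kcal/mol and +1.9 kcal/mol; for a step whose class is not counted, that gives the rule by the count of molecules: the electronic reaction energy as it stands, margin 1.9 kcal/mol.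

The 70 steps counted for this class have their median correction at +1.1 kcal/mol, and four in five of the corrections lie between +0.6 kcal/mol and +1.3 kcal/mol; the step told here stands inside that range.

To estimate the reaction energy with zero-point energy of a further step of this class, add 1.1 kcal/mol to its electronic reaction energy and allow a margin of 0.5 kcal/mol (how far that range reaches from its median: at least four in five of the counted steps stay within that margin); a margin here is on the correction alone, not on the reaction energy's own accuracy.

Here the rule by the count of molecules leaves -23.4 kcal/mol as it stands, and the calculation gives -22.5 kcal/mol: a gap of 0.9 kcal/mol, inside that rule's margin of 1.9 kcal/mol.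

By the class's median, -23.4 kcal/mol plus 1.1 kcal/mol, the estimate for this step is -22.3 kcal/mol: a gap of 0.2 kcal/mol to the computed -22.5 kcal/mol, inside the class's margin of 0.5 kcal/mol; of the two the class's rule lands nearer. The def2-SVP basis is too small for the bonds of oxidised sulfur. With the geometries unchanged, a better level, ωB97M-V/def2-TZVP, gives this step an electronic reaction energy of -15.8 kcal/mol.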